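In `COC(OC)[C:2](=[CH2:1])/[CH:8]=[CH:6]\[CH3:9]>>COC(OC)/[C:2]([CH3:1])=[CH:8]/[CH:6]=[CH2:9]` one bond has to be made and one has to be broken: H9-C1 forms and H9-C9 breaks. Both bonds belong to the same hydrogen, H9, and everything else that changes is the placing of the double bonds among the carbon atoms.

The reactant is a conjugated diene. C1 is a terminal methylene carbon doubly bonded to C2, C2 is singly bonded to C8, and C8 is doubly bonded to C6. C6 carries the methyl carbon C9, which bears H9 and two further hydrogens. Read along the backbone, C1, C2, C8, C6 and C9 form an open chain of five carbon atoms, and H9 starts on one end of that chain and finishes on the other. The double bond between C8 and C6 is drawn cis, with C2 and C9 on the same side of it. C2 also carries the dimethoxymethyl group, and none of the bonds of that group changes.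

Now go along the chain and count valences. C1 takes on H9, so C2-C1 drops to a single bond. C9 gives up H9, so C9-C6 rises to a double bond. The two bonds in the middle answer to this: C6-C8 drops to a single bond, and C8-C2 rises to a double bond. The product is again a conjugated diene, an isomer of the reactant, with its double bonds now between C8 and C2 and between C9 and C6. C1 has become a methyl carbon and C9 a terminal methylene carbon, so the two chain ends have traded roles. The double bond between C8 and C2 is drawn with C1 and C6 cis to each other.

How high is the saddle point between these two dienes?

Each number in a solvent rests on single points at the gas-phase geometries, in electronic energy at B3LYP-D3(BJ)/def2-SVP, and is set against the gas phase; the barrier is counted from the minimum at the reactant end of the path; up to 0.5 kcal/mol counts as about the same.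

The calculation finds a barrier of 33.7 kcal/mol in the gas phase for this transfer of H9.

In acetonitrile the conductor-like model raises the barrier by 0.1 kcal/mol and SMD lowers it by 0.1 kcal/mol: both count as about the same as in the gas phase.

In toluene the conductor-like model leaves the barrier unchanged to the tenth of a kcal/mol and SMD lowers it by 0.2 kcal/mol: both count as about the same as in the gas phase.

Between the two solvents in the conductor-like model the barrier differs by 0.1 kcal/mol, which counts as about the same.

The charges are IAO charges.

The named atoms are the five chain carbons C1, C2, C8, C6 and C9 and the migrating hydrogen H9, and at them H9-C1 forms, H9-C9 breaks, C9-C6 and C8-C2 rise to double bonds, and C6-C8 and C2-C1 drop to single bonds.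

The named atoms bear about as much charge, whatever its sign, at the transition state as at the reactant end of the path.

Of every 100 steps computed alike whose named atoms bear about as much charge, signs aside, at the transition state, acetonitrile in the conductor-like model lowers the barrier in 51, leaves it about the same in 33 and raises it in 16: this step is one of the 33 with about the same barrier; in SMD acetonitrile leaves this step's barrier about the same.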